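I start with what is drawn. The reactant is `[H]/[N:5]=[C:3](\N)[NH:8][CH:2](C(C)N)[CH3:6]`. A guanidine unit hangs on a carbon chain. C3 is its central carbon. C3 carries an amino group, the imine nitrogen N5 with its own hydrogen, and N8. N8 links C3 to C2. C2 bears a methyl group, which is C6 with H6 on it, and a neighbouring carbon that holds a methyl group and an amino group.

The products are `N[C:3]([NH2:5])=[NH:8]` and `CC(N)[CH:2]=[CH2:6]`. I compare the two sides. H6 leaves C6 and ends on N5. That means C6-H6 breaks and N5-H6 forms. The chain lets go of the guanidine, and C2-N8 breaks. C2-C6 rises to a double bond. Inside the guanidine the double bond changes place: C3-N8 rises to a double bond and C3-N5 drops to a single bond.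

I count the reacting atoms round: N5, C3, N8, C2, C6, H6. The reacting atoms form a ring of six at the transition state.

Now my questions. Where on the path does the transition state lie? Do the bonds change in one go or in separate stages? How high is the barrier?

I need conventions, and I fix them now. For the energies, barriers are counted from the minimum at the reactant end of the path; unless something else is named they are given in electronic energy, in the gas phase, at B3LYP-D3(BJ)/def2-SVP. For the bonds, bond orders are Wiberg bond orders in the IAO basis.

I walk the path from the reactant end. I stop at a point near the start of the stretch and look at three things: how close H6 stands to N5, how C6 holds H6, and how long the link from C2 to N8 is. In the calculation, 26% into the stretch of the path in which the bonds change, the electronic energy at B3LYP-D3(BJ)/def2-SVP in the gas phase stands at 28.6 kcal/mol above the minimum at the reactant end of the path; N5-H6 is 1.71 Å long (bond order 0.11), C6-H6 is 1.11 Å long (0.83), C2-N8 is 1.75 Å long (0.82).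

Next I want the top of the path. Where is it? The computed path says that the transition state comes at 56% of the stretch of the path in which the bonds change. I look at the same three bonds at this place, with the energy beside them: 56% into the stretch of the path in which the bonds change, the electronic energy at B3LYP-D3(BJ)/def2-SVP in the gas phase stands at 48.4 kcal/mol above the minimum at the reactant end of the path; N5-H6 is 1.27 Å long (bond order 0.49), C6-H6 is 1.42 Å long (0.40), C2-N8 is 1.97 Å long (0.48). On the hydrogen itself, at the transition state, C6-H6 and N5-H6 are about equally far along. As for the place of the saddle point, judged by how far the bond changes have come, the transition state is central.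

Now the question of stages. Along the path the bonds change in one stage. I can pin each bond to its own mark on the path. For the new bond to hydrogen, N5-H6 reaches half of its change at 54% of the stretch of the path in which the bonds change. For the old one, C6-H6 reaches half of its change at 54% of that stretch. For the link between chain and guanidine, C2-N8 reaches half of its change at 55% of that stretch.

I move on toward the product end. What to look at there: whether H6 now sits at bonding distance from N5, what remains between C6 and H6, and how wide the gap from C2 to N8 is. At my next stop, 76% into the stretch of the path in which the bonds change, the electronic energy at B3LYP-D3(BJ)/def2-SVP in the gas phase stands at 40.4 kcal/mol above the minimum at the reactant end of the path; N5-H6 is 1.03 Å long (bond order 0.78), C6-H6 is 1.78 Å long (0.10), C2-N8 is 2.11 Å long (0.21).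

That leaves the height. The path's own top corresponds to a barrier of 48.4 kcal/mol in electronic energy above the minimum at the reactant end of the path at B3LYP-D3(BJ)/def2-SVP in the gas phase. On the same geometries the second level gives a barrier of 51.6 kcal/mol in electronic energy above the minimum at the reactant end of the path at ωB97M-V/def2-TZVP//B3LYP-D3(BJ)/def2-SVP in the gas phase.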